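How far along its path does the saddle point of this step lie, and how does that compare with other steps of its kind?

Let us begin with the groups that sit on the reacting atoms in `COC[C@H:5](C)[OH:1].C[CH:7]=[O:9]>>COC[C:5](C)=[O:1].C[CH2:7][OH:9]`. On the left stands the alcohol `COC[C@H:5](C)[OH:1]`. Its carbon C5 carries four groups: the hydroxyl group, made of O1 and H1; the hydrogen H5; a methyl group; and a methoxymethyl group, joined to C5 through its methylene end. The ether oxygen of that group stands next to the methylene, so it is not bonded to C5 itself. C5 is also drawn as a stereocentre. Beside the alcohol stands the aldehyde `C[CH:7]=[O:9]`. Its carbon C7 carries a methyl group and one hydrogen and is doubly bonded to O9, and O9 carries nothing else. Both reacting carbons therefore bear a methyl group, while the methoxymethyl group stands on C5 alone. On the right stand the ketone `COCC(C)=O` and the alcohol `CCO`.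

The step drawn here, read from left to right, is an uncatalysed transfer of two hydrogens from an alcohol to a carbonyl group.

Now take the bonds one hydrogen at a time. The hydrogen on carbon passes from carbon to carbon: H5-C5 breaks and H5-C7 forms. The hydroxyl hydrogen passes from oxygen to oxygen: O1-H1 breaks and H1-O9 forms. That gives two bonds that form and two that break. Two further bonds change their order: C5-O1 rises to a double bond, and C7-O9 drops to a single bond.

Reading the atoms in turn on the right-hand side, C5 now has no hydrogen. It carries its methyl group, its methoxymethyl group and the doubly bonded O1, and it is no longer a stereocentre. O1 is bonded to C5 alone. C7 carries its methyl group, its original hydrogen, the former H5 and O9, and O9 carries the former H1. The alcohol has become a ketone, and the aldehyde has become an alcohol.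

So four bonds to hydrogen are in play at once in this one step: H5-C5, O1-H1, H5-C7 and H1-O9. How far has each of them come at the saddle point, and where does this step stand among its like?

Counted from the complex of the two partners, the energies are electronic, at B3LYP-D3(BJ)/def2-SVP in the gas phase; how far a bond has come is measured by the share made of its change in Wiberg bond order from end to end of the path. The step has a barrier of 26.8 kcal/mol and a reaction energy of -4.0 kcal/mol. The saddle point has H5-C7 at 1.33 Å (bond order 0.47), H1-O9 at 1.20 Å (bond order 0.43), H5-C5 at 1.34 Å (bond order 0.45) and O1-H1 at 1.19 Å (bond order 0.44). 51%: so far, on the mean, the four forming and breaking bonds have come at the saddle point; over 93 steps of the class, computed alike, the median is 51%, and the middle eight tenths run from 48% to 53%: this step lies inside that span. Of these steps the half with a reaction energy of +5.8 kcal/mol or under has its saddle points at a median of 50%, the other half at 52%: in this class the bonds have come less far at the saddle points of the less uphill steps; this step is of the less uphill half. Its class beside two others computed alike, in the order of their median reaction energies; each gives that median and the median of how far the bonds have come at the saddle points: a gas-phase shift of a hydrogen from oxygen to silicon within the Lewis adduct of a silylene with a single water or alcohol molecule, the second half of the insertion into the O-H bond, 97 steps: -55.3 kcal/mol, 60%; an uncatalysed four-centre hydrosilylation of an imine, 44 steps: -28.9 kcal/mol, 46%; this step's class, 93 steps: +5.8 kcal/mol, 51%. On a next step of this step's class allow for 3 points to either side of the class's median: eight of ten or more of its steps lie within that; less far the less uphill that next step is.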